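Trifluoromethyl group on an inner diene carbon, cyclopropyl group on the aldehyde carbon: those are the two things to note in `FC(F)(F)[C:1]([CH:7]=[CH2:9])=[CH2:4].C1CC1[CH:5]=[O:6]>>FC(F)(F)[C:1]1=[CH:7][CH2:9][C@@H:5](C2CC2)[O:6][CH2:4]1`. As drawn, from left to right, this step is a hetero-Diels-Alder reaction of a diene with a heterodienophile.

The diene is `[CH2:9]=[CH:7][C:1](=[CH2:4])C(F)(F)F`, a chain of four carbons running C4, C1, C7, C9. C4 and C9 are its two methylene ends, C1 carries the trifluoromethyl group, and C7 carries one hydrogen. As drawn, the double bonds are C1-C4 and C9-C7, joined through the single bond C7-C1. The heterodienophile is `[O:6]=[CH:5]C1CC1`, an aldehyde: C5 is double-bonded to O6 and bears one hydrogen and the cyclopropyl group, a three-membered carbon ring.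

Now the bonds. The methylene end C9 meets the aldehyde carbon: C9-C5 forms, a new carbon-carbon bond. The other methylene end meets the aldehyde oxygen: C4-O6 forms, a new carbon-oxygen bond. On the diene, C1-C4 drops to a single bond. C9-C7 drops to a single bond as well. C7-C1 rises to a double bond. In the aldehyde, C5-O6 drops to a single bond. The bonds that tie the trifluoromethyl group to C1 and the cyclopropyl group to C5 are untouched in this step.

The product `FC(F)(F)[C:1]1=[CH:7][CH2:9][C@@H:5](C2CC2)[O:6][CH2:4]1` has a new six-membered ring made of C1, C7, C9, C5, O6 and C4, with oxygen as its one heteroatom. C9 and C4 are now ring methylene groups, and C5 is a stereocentre as drawn, bearing hydrogen, the cyclopropyl group, O6 and C9.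

Barriers from the separated molecules, in electronic energy, in the gas phase, on geometries optimised at B3LYP-D3(BJ)/def2-SVP. The transition state computed for this step is the exo one; the endo one lies lower in energy. This step's barrier reads 23.4 kcal/mol at B3LYP-D3(BJ)/def2-SVP and 25.9 kcal/mol at B3LYP-D3(BJ)/def2-TZVP, a move by +2.5 kcal/mol. Eight of ten of the 638 steps of its class computed alike show a move between +3.0 kcal/mol and +4.9 kcal/mol, with a median of +3.9 kcal/mol: this step lies under the lower end of that span. For a next step of this class computed alike: add the class's median to the barrier at B3LYP-D3(BJ)/def2-SVP and allow for 1.0 kcal/mol: so near the sum came to the barrier at B3LYP-D3(BJ)/def2-TZVP in eight of ten or more of these steps. Tried on this step: 27.3 kcal/mol expected, 25.9 kcal/mol found at B3LYP-D3(BJ)/def2-TZVP: off by 1.4 kcal/mol, outside the allowance.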